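`CC[N+:3](=[CH2:1])[O-:9].N#CC[CH:6]=[CH2:8]>>CC[N:3]1[CH2:1][C@@H:6](CC#N)[CH2:8][O:9]1`

`COC(=O)C[N+:3](=[CH2:1])[O-:9].N#CC[CH:6]=[CH2:8]>>COC(=O)C[N:3]1[CH2:1][C@@H:6](CC#N)[CH2:8][O:9]1`

The pair shown is made of two reactions of a single class: each time, from left to right as drawn, a 1,3-dipolar cycloaddition of a nitrone to an alkene.

The ethyl member and the (methoxycarbonyl)methyl member have the same alkene on the left-hand side, with a cyanomethyl group on C6 and C8 as its methylene end. Beside it stands a nitrone: C1 is a methylene end double-bonded to N3, and N3, with a positive charge, holds O9, with a negative one. On the right-hand side each member has one neutral molecule, a saturated five-membered ring that runs from N3 to C1, C6, C8, O9 and back to N3.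

Two new bonds appear in both reactions: C1-C6 forms and O9-C8 forms. No link between two atoms is gone, but C1-N3 drops to a single bond, C6-C8 drops to a single bond, and the charges on N3 and O9 are gone.

The one group that changes from member to member is the group on N3: a plain ethyl group in the ethyl member, a methylene carrying a methyl ester in the (methoxycarbonyl)methyl member. On both sides of each reaction it sits directly on N3, an atom whose bonds change, and N3 is the neighbour of C1 and O9, which take the new bonds. The ester carbon stands one atom out from N3.

The four numbers rest on the structures optimised at B3LYP-D3(BJ)/def2-SVP; the reaction energies compared are electronic ones, for the gas phase; two reaction energies within 1.0 kcal/mol of each other are too close to call; otherwise the more negative one is named as the lower; for both members the reaction energy is taken between the separate, relaxed molecules of the two sides, right-hand side less left-hand side. At B3LYP/def2-SVP the ethyl member shows a reaction energy of -24.5 kcal/mol, the (methoxycarbonyl)methyl member one of -28.1 kcal/mol: the (methoxycarbonyl)methyl member is lower in reaction energy by 3.6 kcal/mol. The ethyl member's reaction energy at B3LYP-D3(BJ)/def2-SVP amounts to -30.4 kcal/mol, the (methoxycarbonyl)methyl member's to -34.5 kcal/mol; the (methoxycarbonyl)methyl member's reaction energy is the lower of the two, by 4.1 kcal/mol. The difference, the (methoxycarbonyl)methyl member's reaction energy less the ethyl member's, is itself a reaction energy: that of a formal exchange, the (methoxycarbonyl)methyl member's reaction run forwards and the ethyl member's run backwards. The shifts from B3LYP/def2-SVP to B3LYP-D3(BJ)/def2-SVP are -5.9 kcal/mol (the ethyl member) and -6.4 kcal/mol (the (methoxycarbonyl)methyl member); the difference reads -3.6 kcal/mol at B3LYP/def2-SVP and -4.1 kcal/mol at B3LYP-D3(BJ)/def2-SVP and so changes by 0.5 kcal/mol. Within the class (542 counted pairs from 654 reactions), 0.6 kcal/mol is the median size of a difference's change, 7.2 kcal/mol that of a reaction energy's shift; in eight pairs out of ten the change is 1.2 kcal/mol or less; a lower member is named at B3LYP/def2-SVP in 382 pairs; at B3LYP-D3(BJ)/def2-SVP that member stays lower in 344, gives way in 2, and the call is too close in 36; this pair was itself counted for the class. Given a further pair from this class, no correction is applied: the difference at B3LYP/def2-SVP is taken over at B3LYP-D3(BJ)/def2-SVP, and eight times out of ten that misses by 1.2 kcal/mol or less; of the 382 ranked pairs the ranking survives in 344; for a single reaction energy the median shift is 7.2 kcal/mol: at least twice a difference's 0.6 kcal/mol; agreement between the two settings is counted; the accuracy of either level is a separate matter. This pair: a change of 0.5 kcal/mol in the difference, within the 1.2 kcal/mol that covers eight pairs in ten; at B3LYP/def2-SVP as at B3LYP-D3(BJ)/def2-SVP, the lower reaction energy belongs to the (methoxycarbonyl)methyl member.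

How often such an estimate holds was counted on some computed cases of the class; for further cases it may hold less often.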